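Start with the groups at the reacting atoms, as you can read them off the drawing: `Cl[C:5]([CH:4]=[CH2:6])=[CH2:1].c1ccc([C:2](c2ccccc2)=[S:7])cc1>>Cl[C:5]1=[CH:4][CH2:6][S:7][C:2](c2ccccc2)(c2ccccc2)[CH2:1]1`. The step drawn here, read from left to right, is a hetero-Diels-Alder reaction of a diene with a thiocarbonyl compound.

What stands on the left? The diene is a chain of four carbons whose two double bonds, C1-C5 and C4-C6, are joined through the single bond C5-C4. Its two ends, C1 and C6, are methylene ends. Chlorine sits on C5, next to C1, and C4 carries one hydrogen. Its partner, the thiocarbonyl compound, has a double bond between C2 and the sulfur S7, and two phenyl groups sit on C2. S7 carries nothing beyond that double bond.

And on the right? You have one molecule with a ring of six atoms: five carbons and one sulfur. Which bonds are new? Two bonds form: C1-C2 joins one methylene end to the carbon with the phenyl groups, and C6-S7 joins the other methylene end to sulfur. Which bonds are gone? No link between two atoms breaks outright; the change lies in the double bonds. C1-C5 drops to a single bond, C4-C6 drops to a single bond, and C2-S7 drops to a single bond. C5-C4 rises to a double bond, the one double bond of the ring, and chlorine stands on it at C5. In the ring, C1 lies between the carbon with the two phenyl groups and the carbon with chlorine.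

Geometries, harmonic frequencies and energies are all computed at B3LYP-D3(BJ)/def2-SVP in the gas phase; both reaction energies are differences between the separate, relaxed molecules of the two sides, product side less reactant side; in this class two molecules become one. The electronic reaction energy of this step, -33.4 kcal/mol, becomes -29.7 kcal/mol with zero-point energy: the correction amounts to +3.7 kcal/mol. The correction is a change in zero-point energy, the energy that every vibration keeps even at absolute zero: one molecule made from two has more vibrations than the two had together. Over all 30,156 computed steps in which two molecules become one, whatever their class, none larger than 28 non-hydrogen atoms, the corrections have +4.5 kcal/mol as their median, and four in five of them lie from +3.4 kcal/mol to +5.6 kcal/mol; where no class is known, the rule by the count of molecules serves: add 4.5 kcal/mol to the electronic reaction energy and keep a margin of 1.1 kcal/mol. That margin comes from the classes counted, most of them cycloadditions, and holds less often outside them. Counting this class alone, 160 steps give a median correction of +3.9 kcal/mol, four in five between +3.1 kcal/mol and +4.7 kcal/mol; this step's own correction lies inside that range. With the class known, add 3.9 kcal/mol to a further step's electronic reaction energy to get the one with zero-point energy, with a margin of 0.8 kcal/mol, that range's farthest reach from its median, which covers at least four in five of the counted steps; it is the correction's spread that the margin measures: how accurate the reaction energy is at this level is another matter. Worked on this step, the rule by the count of molecules gives -28.9 kcal/mol; the calculation has -29.7 kcal/mol; the two lie 0.8 kcal/mol apart, inside the count's margin of 1.1 kcal/mol. By the class's rule the estimate is -33.4 kcal/mol plus 3.9 kcal/mol, or -29.5 kcal/mol: a gap of 0.2 kcal/mol to the computed -29.7 kcal/mol, inside that rule's margin of 0.8 kcal/mol; on this step the class's rule is the closer of the two.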